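Look at this drawing, `COc1c2c(ccc1)C=[C:4](CO2)[C:5](=[O:7])[N:1]1[C@@H:3](CC[CH2:6]1)c1ncc(-c2ccccc2)[nH:2]1`, molecule A, and put your finger on the methoxy group. Walk across the benzene ring into the fused oxygen ring, and at C4 step out of that ring to the carbonyl carbon C5, which holds O7 and N1. N1 closes a pyrrolidine ring, with C3 on one flank, carrying an imidazole that bears a phenyl group, and C6, a ring methylene, on the other.

Both geometries and energies come from the neural network potential OrbMol v2.

Now take `c1(F)c(cc2CC[C@@H](c2c1)[C@@H](N)[CH2:11][C:13]([N:10]1[CH2:8]c2ncccc2NC([CH2:12]1)=O)=[O:9])F`, molecule B, and begin at the fluorines on the benzene ring of the indane. Leave the indane for the carbon with the amino group, pass through C11, and arrive at the carbonyl carbon C13, which holds O9 and N10. N10 sits in a ring fused to pyridine, between C8 and C12.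

What is alike? The step, each time, is a rotation around the bond from carbon to nitrogen in a tertiary amide. In each drawing a carbonyl carbon meets a ring nitrogen that carries ring carbons on both flanks.

What differs there? C5 has C4, an alkene carbon in a ring, as its carbon neighbour, while C13 has C11, a methylene in an open chain. N1 closes a pyrrolidine, while the ring of N10 holds a second amide beyond C12.

These molecules differ in more than the groups beside the axis.

Which atom faces O7? In the starting form C3 of molecule A stands on the side of O7, and in the final form C6 does. C5-N1 of molecule A goes from 1.35 Å in the starting form to 1.43 Å at the top of the barrier and to 1.37 Å in the final form. Where does H2, on the imidazole nitrogen, go? At the top of the barrier the distance H2···O7 of molecule A comes to 2.6 Å; it is 2.1 Å in the starting form and 4.4 Å in the final form. A turn about C4-C5 of molecule A comes with the motion.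

Gas-phase electronic energy is meant, counted from the starting form.

The climb peaks at a saddle point 14.3 kcal/mol above the start for molecule A.

One starting conformer of each molecule was followed.

Counted from the start, the final form of molecule A is 6.9 kcal/mol higher.

OrbMol v2 approximates ωB97M-V in def2-TZVPD.

Which atom faces O9? In the starting form C12 of molecule B stands on the side of O9, and in the final form C8 does. Take the torsions first. The torsion O9-C13-N10-C12 of molecule B goes from about -5° in the starting form to 74° at the top of the barrier and to about 165° in the final form. In the starting form the torsion O9-C13-N10-C8 of molecule B is about -170°, at the top of the barrier -60°, in the final form about 10°. Now read the bonds at C13. C13-N10 of molecule B goes from 1.38 Å in the starting form to 1.44 Å at the top of the barrier and to 1.38 Å in the final form. In the starting form C13-C11 of molecule B is 1.52 Å, at the top of the barrier 1.50 Å, in the final form 1.52 Å. At the top of the barrier C13-O9 of molecule B comes to 1.20 Å; it is 1.22 Å in the starting form and 1.22 Å in the final form. Then turn to N10 itself. The angle sum at N10 of molecule B reads about 345° at the top of the barrier, against 358° in the starting form and 356° in the final form. At the top of the barrier both groups on N10 of molecule B lean toward O9, one on each face of the carbonyl plane.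

What does this motion cost? You pay for a saddle point 19.4 kcal/mol above the start for molecule B.

Each molecule has a single located saddle point here, and others may exist.

The step of molecule B ends 2.8 kcal/mol above its start. That leaves 16.6 kcal/mol for the reverse step of molecule B.

How do the barriers compare? From molecule A to molecule B the barrier goes up by 5.1 kcal/mol.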